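`C=[C:6](C)/[C:2](N)=[N:9]\CN`

Notes to self on this rearrangement. Bonds that change as drawn: C6-N9 forms and C2-C6 breaks. That is the bookkeeping; now the structures.

The reactant is `C=[C:6](C)/[C:2](N)=[N:9]\CN`. C2 carries an amino group, is doubly bonded to N9 and is singly bonded to C6, the substituted carbon of the isopropenyl group. N9 carries the aminomethyl group. In the product `C=[C:6](C)[N:9](CN)[C-:2]=[NH2+]` the isopropenyl group sits on N9, which now has three carbon neighbours: C6, C2 and the methylene carbon. C2 is left with two neighbours only, N9 and the former amino nitrogen, and is drawn with a negative formal charge next to a positively charged nitrogen. The whole step is `C=[C:6](C)/[C:2](N)=[N:9]\CN>>C=[C:6](C)[N:9](CN)[C-:2]=[NH2+]`: C6 moves from C2 to the neighbouring atom N9. At the saddle point the reacting atoms C2, C6 and N9 form a ring of three atoms.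

The saddle point and the minima on both sides were optimised at B3LYP-D3(BJ)/def2-SVP in the gas phase; the two other levels are single points on those geometries. Convention for everything below: unless something else is named, an energy here is an electronic energy at B3LYP-D3(BJ)/def2-SVP in the gas phase, and a barrier is counted from the minimum at the reactant end of the path.

Questions I want answered. How high is the barrier for this migration? By how much does the number differ when the level is changed? What is the energy of the charge-separated product relative to the reactant?

Shifts come ahead of the absolute values. For one of the two single-point levels, going from B3LYP-D3(BJ)/def2-SVP to M06-2X/def2-TZVP//B3LYP-D3(BJ)/def2-SVP, in electronic energy in the gas phase, lowers the barrier, counted from the minimum at the reactant end of the path, by 1.1 kcal/mol. For the other, going from B3LYP-D3(BJ)/def2-SVP to ωB97M-V/def2-TZVP//B3LYP-D3(BJ)/def2-SVP, in electronic energy in the gas phase, moves the barrier, counted from the minimum at the reactant end of the path, by 0.2 kcal/mol, which counts as about the same.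

Now the barriers themselves, same order of levels: with the saddle point and the minima on both sides kept as optimised at B3LYP-D3(BJ)/def2-SVP, the barrier in electronic energy above the minimum at the reactant end of the path in the gas phase comes to 86.7 kcal/mol at B3LYP-D3(BJ)/def2-SVP, 85.6 kcal/mol at M06-2X/def2-TZVP and 86.5 kcal/mol at ωB97M-V/def2-TZVP.

Reaction energies, kept apart from the barriers. At the geometry's own level the calculation finds a 26.1 kcal/mol reaction energy in electronic energy between the minima at the two ends of the path at B3LYP-D3(BJ)/def2-SVP in the gas phase. Next in the list comes a 26.2 kcal/mol reaction energy in electronic energy between the minima at the two ends of the path at M06-2X/def2-TZVP//B3LYP-D3(BJ)/def2-SVP in the gas phase. The remaining entry is a 26.1 kcal/mol reaction energy in electronic energy between the minima at the two ends of the path at ωB97M-V/def2-TZVP//B3LYP-D3(BJ)/def2-SVP in the gas phase.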